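For the step `C1CC([C:2]#[N+:5][S-:7])C1.CC(C)(C)[C:3]#[CH:9]>>CC(C)(C)[c:3]1[s:7][n:5][c:2](C2CCC2)[cH:9]1`, which bonds change between which atoms, and how far does its barrier depend on the way it is computed?

As drawn, a cyclobutyl group sits on C2 of `[S-][N+]#CC1CCC1`, and a tert-butyl group sits on C3 of `[CH:9]#[C:3]C(C)(C)C`. C9, the other alkyne carbon, bears one hydrogen. The step drawn here, read from left to right, is a 1,3-dipolar cycloaddition of a nitrile sulfide to an alkyne.

In the sulfur-bearing reactant, C2 carries the four-membered carbon ring and is triply bonded to N5, which holds a formal positive charge. S7 is bonded to N5, holds a formal negative charge and has no other neighbour. The chain of C2, N5 and S7 therefore has C2 and S7 as its two ends. In the alkyne, C3 and C9 are joined by a triple bond, and the one substituent on C3 is the tert-butyl group, whose central carbon carries three methyl groups.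

Two bonds form. C2-C9 joins the cyclobutyl-bearing carbon to the hydrogen-bearing alkyne carbon, and S7-C3 joins the sulfur to the carbon with the tert-butyl group. C2-N5 and C9-C3, each drawn triple in its reactant, both become bonds of the new ring. The cyclobutyl ring and the tert-butyl group are drawn unchanged on both sides.

The product `CC(C)(C)[c:3]1[cH:9][c:2](C2CCC2)[n:5][s:7]1` holds a new five-membered ring of S7, N5, C2, C9 and C3. In it, C2 bears the cyclobutyl group, C3 bears the tert-butyl group, C9 bears its hydrogen, and the formal charges are gone.

Geometries from B3LYP-D3(BJ)/def2-SVP; on them electronic energies in the gas phase, barriers from the separated molecules. This step's barrier is 5.6 kcal/mol at B3LYP-D3(BJ)/def2-SVP and 8.8 kcal/mol at B3LYP-D3(BJ)/def2-TZVP: it moves by +3.2 kcal/mol. Over 298 steps of the class, computed alike, that change has a median of +2.4 kcal/mol; its middle eight tenths run from +1.8 kcal/mol to +3.4 kcal/mol: this step lies inside that span. A next step of this class computed alike: its barrier at B3LYP-D3(BJ)/def2-SVP plus the class's median, give or take 1.0 kcal/mol, is what to expect at B3LYP-D3(BJ)/def2-TZVP: it held in eight of ten or more of these steps. For this step too the sum came within the allowance: 8.0 kcal/mol, 0.8 kcal/mol from its barrier at B3LYP-D3(BJ)/def2-TZVP.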